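A: Start with what is drawn. The reactant `C[c:3]1[n:8][nH:9][c:4](=O)[nH:5]1` is a five-membered ring. C3 carries a methyl group and sits between N8 and N5. C4 carries the carbonyl oxygen and sits between N5 and N9. N5 holds H5, and N9 holds a hydrogen of its own.

B: And the product?

A: The product `[H]/[N:9]=[N:8]/[C:3](C)=[N:5]\[CH:4]=O` is an open chain. The former H5 now sits on C4, which keeps its oxygen and becomes a formyl carbon. So C4-H5 forms and N5-H5 breaks. N9-C4 breaks, and that opens the ring.

B: What happens to the bonds around C3?

A: C3-N5 rises to a double bond, N8-N9 rises to a double bond, and C3-N8 drops to a single bond. At the saddle point the reacting atoms form a ring of six atoms.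

B: Where was that saddle point located?

A: The saddle point and the minima on both sides were optimised at B3LYP-D3(BJ)/def2-SVP. Every other level is a single point on those geometries.

B: Then two questions. How high is the barrier for this hydrogen move with ring opening? How does the number respond when the level changes?

A: The convention comes ahead of any energy: barriers are counted from the minimum at the reactant end of the path; unless something else is named they are given in electronic energy, in the gas phase, at B3LYP-D3(BJ)/def2-SVP.

B: Now the barriers, level after level.

A: In the calculation, with the saddle point and the minima on both sides kept as optimised at B3LYP-D3(BJ)/def2-SVP, the barrier in electronic energy above the minimum at the reactant end of the path in the gas phase comes to 85.9 kcal/mol at B3LYP-D3(BJ)/def2-SVP, 85.9 kcal/mol at B3LYP/def2-SVP, 88.1 kcal/mol at M06-2X/def2-TZVP and 86.7 kcal/mol at ωB97M-V/def2-TZVP.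

B: What does the opened chain cost against the ring?

A: The calculation gives a reaction energy in electronic energy between the minima at the two ends of the path at B3LYP-D3(BJ)/def2-SVP in the gas phase that comes to 60.7 kcal/mol. It also gives a reaction energy in electronic energy between the minima at the two ends of the path at B3LYP/def2-SVP//B3LYP-D3(BJ)/def2-SVP in the gas phase that comes to 60.7 kcal/mol. Then comes a reaction energy in electronic energy between the minima at the two ends of the path at M06-2X/def2-TZVP//B3LYP-D3(BJ)/def2-SVP in the gas phase that comes to 60.1 kcal/mol. The fourth value is a reaction energy in electronic energy between the minima at the two ends of the path at ωB97M-V/def2-TZVP//B3LYP-D3(BJ)/def2-SVP in the gas phase that comes to 58.9 kcal/mol.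

B: And the shifts of the barrier against the level of the geometry, in the same order?

A: According to the calculation, in electronic energy in the gas phase, the change from B3LYP-D3(BJ)/def2-SVP to B3LYP/def2-SVP//B3LYP-D3(BJ)/def2-SVP moves the barrier, counted from the minimum at the reactant end of the path, by 0.0 kcal/mol, which counts as about the same. Next, in electronic energy in the gas phase, the change from B3LYP-D3(BJ)/def2-SVP to M06-2X/def2-TZVP//B3LYP-D3(BJ)/def2-SVP raises the barrier, counted from the minimum at the reactant end of the path, by 2.2 kcal/mol. Finally, in electronic energy in the gas phase, the change from B3LYP-D3(BJ)/def2-SVP to ωB97M-V/def2-TZVP//B3LYP-D3(BJ)/def2-SVP moves the barrier, counted from the minimum at the reactant end of the path, by 0.8 kcal/mol, which counts as about the same.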